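Question: for the addition of `C=CC` to `C=CC(=O)OC` that gives `C=CC(C)CC(=O)OC`, how high is the barrier, and what does the four-membered transition state look like?

The forecaster could see the drawn structures, the list of bonds that change, and the method to be used. It could see no computed energy, no computed length and no bond order. The labelled reaction is `C[CH:7]=[CH2:1].C=[CH:6][C:9](=O)OC>>C=[CH:6][CH:7](C)[CH2:1][C:9](=O)OC`. In the reactants C7 and C1 are the two carbons of the propene double bond, C7 bearing the methyl group. C6 is the vinyl carbon of the acrylate next to the ester carbon C9. C7-C6 forms, C1-C9 forms, and C9-C6 breaks. The reacting atoms C7, C1, C9 and C6 make a ring of four atoms at the saddle point, and the product is one open-chain molecule.

The forecaster reasoned that four electrons in a four-membered cyclic array would receive no special stabilisation at the transition state. It reasoned further that a strong bond between two trigonal carbons would have to be given up to a great extent before the new bonds could repay anything. On these two grounds the forecaster expected a very high barrier, above that of ordinary pericyclic additions. Some relief was expected from the migrating groups. The forecaster thought that an empty orbital on the carbonyl carbon could accept density from the terminal carbon of propene, and that the vinyl carbon could bridge with its own pi system. The forecaster also thought that the methyl group would steady partial cationic or radical character on its carbon. For the geometry, the forecaster expected the breaking bond to be clearly stretched and the new bond to the vinyl carbon to be partly made. The forecaster judged that both bonds would then stand at about the middle of their change. The forecaster argued that the height of a four-centre barrier would make the transition state central, although it expected energy to be released overall.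

The RGD1 data set gives the saddle point and the energies: electronic energies at B3LYP-D3/TZVP in the gas phase, each side as the set optimised it, each molecule on its own. Ours, on the set's geometries, are the bond orders (Wiberg, IAO basis) and the IAO charges, at B3LYP-D3(BJ)/def2-SVP. The set assigned the saddle point to this reaction with a trained classifier, and it reports no path followed from it at a DFT level.

Geometry comes first. The optimised saddle point has C7-C6 measuring 1.91 Å at the transition state. On this forming bond: the forecast of 2.00 Å for C7-C6 is 0.09 Å longer than the calculated value and counts as a hit. The bond that breaks appears as C9-C6 measuring 1.64 Å. The forecast of 2.10 Å for C9-C6 is 0.46 Å longer than the calculated value. The second forming bond can be set beside it: C1-C9 at the transition state, 1.62 Å, and C9-C6, 1.64 Å, are about the same.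

The bond orders say how far each bond has changed in this one picture. For the two forming bonds, C7-C6 has made 48% of its change in bond order at the transition state, and C1-C9 has made 83% of its change in bond order. For the breaking bond, C9-C6 has made 26% of its change in bond order. That falls short of the middle of its change, where the forecaster expected this bond to stand. On average the three forming and breaking bonds stand at 52% of their change in bond order. The propene bond shows up as C7-C1 with a bond order of 1.07, and the spread among the bonds is expressed by a synchronicity of 0.71 at the transition state. As to where the saddle point lies between the two sides: the blind forecast that the transition state would be central holds: the saddle point is central.

Now the energies. The step has a reaction energy of -21.0 kcal/mol. The way back meets a 99.5 kcal/mol reverse barrier above the product. In the forward direction the calculation finds a barrier above the separate reactants that comes to 78.5 kcal/mol. Regarding that height, the blind forecast of 90.0 kcal/mol for the barrier lies 11.5 kcal/mol over the calculated value.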